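The bonds to be made and broken are read off the reaction `C[N+:5]([CH-:4][C:2](OC(F)(F)F)=[CH2:7])=[CH2:6]>>C[N:5]1[CH:4]=[C:2](OC(F)(F)F)[CH2:7][CH2:6]1`. The step drawn here, read from left to right, is a 1,5-electrocyclisation of a C-vinyl azomethine ylide. One bond has to be made, C6-C7, between the two methylene ends of the open chain, and no bond breaks outright; the other three changes are changes of bond order. The reactant is an uncharged molecule drawn with two formal charges, a positive one on N5 and a negative one on C4. N5 carries a methyl group, a single bond to C4 and a double bond to the methylene carbon C6. C4 bears one hydrogen and is bonded to C2 by a single bond. C2 bears no hydrogen; it carries the trifluoromethoxy group through its oxygen and is joined by a double bond to the methylene carbon C7. The atoms that take part therefore form a chain running C6, N5, C4, C2, C7, and each end of this chain bears two hydrogens. The methyl group on N5 and the trifluoromethoxy group on C2 stay attached where they are drawn. In the step, C6-C7 forms. N5-C6 drops to a single bond, C2-C7 drops to a single bond, and C4-C2 rises to a double bond. The product is a five-membered ring closed by the new C6-C7 bond: N5 now bears no formal charge, C4 bears no formal charge, and C6 and C7 are methylene groups of the ring. The geometries come from B3LYP-D3(BJ)/def2-SVP; the barriers, electronic energies in the gas phase, count from the reactant at its lowest located minimum. The barrier of this step: 10.8 kcal/mol at B3LYP-D3(BJ)/def2-SVP; 11.9 kcal/mol at B3LYP-D3(BJ)/def2-TZVP; the move, +1.1 kcal/mol. For that change the class's median is +0.5 kcal/mol over 93 steps computed alike; eight of ten lie between +0.3 kcal/mol and +1.0 kcal/mol; this step lies over the upper end of that span. A small median move, +0.5 kcal/mol: what counts on a next step of this class computed alike is the allowance, 0.5 kcal/mol around the barrier at B3LYP-D3(BJ)/def2-SVP with the median added: it held in eight of ten or more of these steps. On this step itself 10.8 kcal/mol with the median added gives 11.3 kcal/mol, 0.6 kcal/mol from the 11.9 kcal/mol at B3LYP-D3(BJ)/def2-TZVP: outside that allowance; with nothing added the two barriers lie 1.1 kcal/mol apart; this step is one of the 93 steps counted.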